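Let's start with what has to be made and broken in `FC(F)[C:5](C(F)F)=[O+:4][O-:7].Fc1cc(F)cc(C[OH:6])c1>>Fc1cc(F)cc(C[O:6][C:5](C(F)F)(C(F)F)[O:4][OH:7])c1`: C5-O6 and O7-H6 form, and O6-H6 breaks. The step drawn here, read from left to right, is an addition of the O-H bond of a single water or alcohol molecule across a carbonyl oxide, computed in the gas phase.

Now take the partners one at a time. In `[O-:7][O+:4]=[C:5](C(F)F)C(F)F`, C5 carries two difluoromethyl groups and a double bond to O4. O4 has the formal positive charge, and O7, bonded to O4, has the formal negative charge. In `[OH:6]Cc1cc(F)cc(F)c1`, O6 holds H6 and sits on a methylene carbon, and that carbon is attached to a benzene ring with two fluorine atoms.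

You can read the destination of every atom off `[OH:7][O:4][C:5]([O:6]Cc1cc(F)cc(F)c1)(C(F)F)C(F)F`. C5 ends with four single bonds: two to the difluoromethyl groups, one to O4 and one to O6. C5-O4 drops to a single bond. The former H6 sits on O7, and O6 keeps its methylene carbon. The drawn product has no formal charges. The ring and the fluorine atoms stay as drawn.

You need two conventions for the walk along the path. What follows is electronic energy at B3LYP-D3(BJ)/def2-SVP in the gas phase, with each barrier counted from the complex of the two partners, wherever nothing else is named. By bond order is meant the Wiberg bond order in the IAO basis.

Keep your eye on C5 and H6 now. At 25% of the stretch of the path in which the bonds change, the electronic energy at B3LYP-D3(BJ)/def2-SVP in the gas phase is 4.6 kcal/mol above the complex of the two partners, with C5-O6 at 2.14 Å (bond order 0.24), O7-H6 at 1.63 Å (0.18), O6-H6 at 1.02 Å (0.69).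

How high is the barrier? The calculation finds a barrier that comes to 4.6 kcal/mol in electronic energy above the complex of the two partners at B3LYP-D3(BJ)/def2-SVP in the gas phase. Beside it stands a barrier that comes to 4.0 kcal/mol in electronic energy above the complex of the two partners at ωB97M-V/def2-TZVP//B3LYP-D3(BJ)/def2-SVP in the gas phase.

Where does the transition state lie? The transition state lies at 30% of the stretch of the path in which the bonds change.

How far have the three bonds come at the transition state? The three forming and breaking bonds have made 19% of their change in bond order at the transition state, on average: by that measure (under 40% early, over 60% late) it is early; where it lies on the way, in per cent of the stretch, is another measure.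

Do O7-H6 and O6-H6 change together, or one after the other? Along the path O7-H6 and O6-H6 change together.

Where does each of the three bonds reach half of its change? C5-O6 reaches half of its change at 47% of the stretch of the path in which the bonds change, O7-H6 reaches half of its change at 47% of that stretch, and O6-H6 reaches half of its change at 48% of that stretch.

Now go back to the atoms themselves, and look at O6, O7 and H6. At 51% of the stretch of the path in which the bonds change, the electronic energy at B3LYP-D3(BJ)/def2-SVP in the gas phase is 3.0 kcal/mol below the complex of the two partners, with C5-O6 at 1.90 Å (bond order 0.58), O7-H6 at 1.10 Å (0.59), O6-H6 at 1.37 Å (0.29).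

From the point at 51% of that stretch the energy has 36.5 kcal/mol yet to fall to the minimum at the product end of the path. The step has a reaction energy that comes to -39.5 kcal/mol in electronic energy between the minima at the two ends of the path at B3LYP-D3(BJ)/def2-SVP in the gas phase.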